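How high is the barrier of the step `F/[CH:6]=[CH:2]/[CH:5]=[CH2:4].c1cc(C[CH:8]=[O:7])ccn1>>F[C@H:6]1[CH:2]=[CH:5][CH2:4][O:7][C@@H:8]1Cc1ccncc1` at each level that the calculation offers, on one set of optimised structures?

Two bonds have to be made: C6-C8 forms between the fluorine-bearing end of the diene chain and the carbonyl carbon, and C4-O7 forms between the methylene end of that chain and the carbonyl oxygen. Alongside them, C8-O7 drops to a single bond, C6-C2 and C5-C4 each drop to a single bond, and C2-C5 rises to a double bond. The product holds a ring of six members, running C6, C2, C5, C4, O7, C8, with the fluorine on C6 and the methylene link to the nitrogen ring on C8. The step drawn here, read from left to right, is a hetero-Diels-Alder reaction of a diene with a heterodienophile.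

The saddle point and the minima on both sides were optimised at B3LYP-D3(BJ)/def2-SVP, and every other level here is a single point on those geometries. At the saddle point the reacting atoms form a ring of six atoms, and the shape is exo. What remains open is numerical. How high does the saddle point lie above the separated molecules, what separates the two sides of the reaction, and in which direction and how far do these values shift from level to level?

Unless the sentence names something else, read every energy as electronic energy at B3LYP-D3(BJ)/def2-SVP in the gas phase and every barrier as measured from the separated molecules. The geometry's own level comes first, and the calculation there finds a barrier that comes to 18.2 kcal/mol in electronic energy above the separated molecules at B3LYP-D3(BJ)/def2-SVP in the gas phase. For the two sides of the step, the same level gives a reaction energy of -28.8 kcal/mol in electronic energy between the separate, relaxed molecules of the two sides at B3LYP-D3(BJ)/def2-SVP in the gas phase.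

Next stands B3LYP/def2-SVP, with the basis set of the geometry's own level and the dispersion term left out. This single point yields a barrier that comes to 27.5 kcal/mol in electronic energy above the separated molecules at B3LYP/def2-SVP//B3LYP-D3(BJ)/def2-SVP in the gas phase. Its counterpart for the two sides is a reaction energy of -21.6 kcal/mol in electronic energy between the separate, relaxed molecules of the two sides at B3LYP/def2-SVP//B3LYP-D3(BJ)/def2-SVP in the gas phase. What is the dispersion term's share in the barrier? At B3LYP-D3(BJ)/def2-SVP, in electronic energy, the D3(BJ) dispersion term lowers the barrier, counted from the separated molecules, by 9.3 kcal/mol.

The remaining level changes both functional and basis set, again on the same structures. Here the saddle point comes out with a barrier that comes to 26.0 kcal/mol in electronic energy above the separated molecules at ωB97X-D/def2-TZVP//B3LYP-D3(BJ)/def2-SVP in the gas phase. The two sides of the step stand at a reaction energy of -27.9 kcal/mol in electronic energy between the separate, relaxed molecules of the two sides at ωB97X-D/def2-TZVP//B3LYP-D3(BJ)/def2-SVP in the gas phase. Set against the geometry's own level, the shift is plain: in electronic energy in the gas phase, the change from B3LYP-D3(BJ)/def2-SVP to ωB97X-D/def2-TZVP//B3LYP-D3(BJ)/def2-SVP raises the barrier, counted from the separated molecules, by 7.8 kcal/mol.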